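In `[Cl:1][C:7][Cl:6]` the carbon C7 carries the two chlorine atoms Cl1 and Cl6 and nothing else. In `[CH:9]#[C:4]C` the triple bond joins C4, which bears a methyl group, to C9, which bears a hydrogen atom. The product `C[C:4]1=[CH:9][C:7]1([Cl:1])[Cl:6]` is a three-membered ring made of C7, C4 and C9. The bonds C7-C9 and C7-C4 form in the same step, and C9-C4 drops to a double bond.

The forecaster reasoned that lone pairs of the chlorine atoms would feed the empty orbital on the carbene carbon and would keep the approach from being barrierless. It reasoned that the methyl group should help the attack by pushing up the energy of the alkyne's pi electrons. The forecaster argued that an alkyne's pi electrons would be bound tightly, so a small but real barrier was expected. For the reaction energy, the forecaster thought that making the carbon-carbon bonds at the cost of one pi bond should release much energy. It expected the unsaturated small ring to take back part of that release, and it thought that the chlorine atoms would stabilise the free carbene more than the ring carbon of the product.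

A convention is needed at this point: the level is ωB97M-V/def2-TZVP//B3LYP-D3(BJ)/def2-SVP in the gas phase and the energies are given in electronic energy, unless something else is named; a barrier is counted from the separated molecules. With the two molecules apart as the zero, the saddle point stands for a 4.2 kcal/mol barrier in electronic energy above the separated molecules at ωB97M-V/def2-TZVP//B3LYP-D3(BJ)/def2-SVP in the gas phase. On the height of this climb, the blind forecast of 5.0 kcal/mol for the barrier in electronic energy above the separated molecules at ωB97M-V/def2-TZVP//B3LYP-D3(BJ)/def2-SVP in the gas phase was 0.8 kcal/mol too high, which counts as a hit. The step as a whole has a -66.7 kcal/mol reaction energy in electronic energy between the separate, relaxed molecules of the two sides at ωB97M-V/def2-TZVP//B3LYP-D3(BJ)/def2-SVP in the gas phase. The blind forecast of -38.0 kcal/mol for the reaction energy in electronic energy between the separate, relaxed molecules of the two sides at ωB97M-V/def2-TZVP//B3LYP-D3(BJ)/def2-SVP in the gas phase was 28.7 kcal/mol too high.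

The same saddle point can be quoted with another starting point. The two partners form a complex on the way in, and the calculation finds a 6.8 kcal/mol barrier in electronic energy above the complex of the two partners at ωB97M-V/def2-TZVP//B3LYP-D3(BJ)/def2-SVP in the gas phase. At the level of the geometries, counted from the complex of the two partners the barrier in electronic energy at B3LYP-D3(BJ)/def2-SVP in the gas phase is 4.3 kcal/mol higher than counted from the separated molecules. Keep basis-set superposition in mind: with a double-zeta basis, partners that sit close use each other's basis functions, so the complex and the saddle point both come out a few kcal/mol too low relative to the separated molecules.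

The level of theory is the remaining choice. On the same geometries, the barrier in electronic energy above the separated molecules in the gas phase, always with the saddle point and the minima on both sides as optimised at B3LYP-D3(BJ)/def2-SVP, comes to -0.6 kcal/mol at B3LYP-D3(BJ)/def2-SVP, 3.0 kcal/mol at M06-2X/def2-TZVP, 4.8 kcal/mol at ωB97X-D/def2-TZVP and 4.2 kcal/mol at ωB97M-V/def2-TZVP. Set against the geometry's own level, going from B3LYP-D3(BJ)/def2-SVP to M06-2X/def2-TZVP//B3LYP-D3(BJ)/def2-SVP, in electronic energy in the gas phase, raises the barrier, counted from the separated molecules, by 3.6 kcal/mol. Likewise, going from B3LYP-D3(BJ)/def2-SVP to ωB97X-D/def2-TZVP//B3LYP-D3(BJ)/def2-SVP, in electronic energy in the gas phase, raises the barrier, counted from the separated molecules, by 5.4 kcal/mol.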